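Look at the two molecules with me before any energy comes up. The alkene is `COC(=O)[C:2](F)=[CH2:10]`. Its carbon C2 carries a fluorine atom and a methyl ester group, while C10 is a plain methylene end. The other molecule is the peroxy acid `FC(F)(F)[C:5](=[O:1])[O:3][OH:7]`. Here the carbonyl carbon C5 bears a trifluoromethyl group, a doubly bonded oxygen O1, and the oxygen O3, which is joined to O7, and O7 holds the hydrogen H7.

What has to happen to reach `COC(=O)[C@@:2]1(F)[CH2:10][O:7]1` and `[O:3]=[C:5]([OH:1])C(F)(F)F`? Read it off the drawings. O7 ends up bonded to both alkene carbons, so C10-O7 forms and C2-O7 forms, and a three-membered ring of two carbons and one oxygen stands in the product. The peroxide link O7-O3 breaks. The hydrogen changes its place: O7-H7 breaks and H7-O1 forms. Around these changes, C10-C2 drops to a single bond, O3-C5 rises to a double bond, and C5-O1 drops to a single bond. The acid that leaves thus has its two oxygen atoms in exchanged roles. In the transition state, the ester carbonyl group is given as s-trans to the reacting C10-C2 double bond.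

Where do the geometries come from? The saddle point and the minima on both sides were optimised at B3LYP-D3(BJ)/def2-SVP in the gas phase. Every other level is a single point on those structures. One convention before the numbers: energies are given in electronic energy at B3LYP-D3(BJ)/def2-SVP in the gas phase, unless something else is named, and a barrier is counted from the separated molecules.

How high is the barrier at each level, and how does the number differ from one level to the next? You will meet a barrier in a paper always tied to some level, and this case lets you see the spread for one saddle point. In the calculation, keeping the structures of the saddle point and of the minima on both sides as B3LYP-D3(BJ)/def2-SVP gave them, the barrier in electronic energy above the separated molecules in the gas phase is 9.8 kcal/mol at B3LYP-D3(BJ)/def2-SVP, 14.5 kcal/mol at B3LYP/def2-SVP, 23.5 kcal/mol at M06-2X/6-31G(d), 26.0 kcal/mol at M06-2X/def2-TZVP, 22.1 kcal/mol at ωB97M-V/def2-TZVP and 20.3 kcal/mol at ωB97X-D/def2-SVP.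

What does the dispersion term contribute at the geometry's own level? Here at B3LYP-D3(BJ)/def2-SVP, in electronic energy, the D3(BJ) dispersion term lowers the barrier, counted from the separated molecules, by 4.7 kcal/mol.

And the energy of the whole step? The geometry's own level yields a reaction energy in electronic energy between the separate, relaxed molecules of the two sides at B3LYP-D3(BJ)/def2-SVP in the gas phase that comes to -51.2 kcal/mol. On the same structures you find a reaction energy in electronic energy between the separate, relaxed molecules of the two sides at M06-2X/6-31G(d)//B3LYP-D3(BJ)/def2-SVP in the gas phase that comes to -57.3 kcal/mol. With the other basis set comes a reaction energy in electronic energy between the separate, relaxed molecules of the two sides at M06-2X/def2-TZVP//B3LYP-D3(BJ)/def2-SVP in the gas phase that comes to -56.6 kcal/mol.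

Now set each level against the geometry's own, taking them in the order of their names. To begin, in electronic energy in the gas phase, the change from B3LYP-D3(BJ)/def2-SVP to M06-2X/6-31G(d)//B3LYP-D3(BJ)/def2-SVP raises the barrier, counted from the separated molecules, by 13.7 kcal/mol. Next, in electronic energy in the gas phase, the change from B3LYP-D3(BJ)/def2-SVP to M06-2X/def2-TZVP//B3LYP-D3(BJ)/def2-SVP raises the barrier, counted from the separated molecules, by 16.2 kcal/mol. Then, in electronic energy in the gas phase, the change from B3LYP-D3(BJ)/def2-SVP to ωB97M-V/def2-TZVP//B3LYP-D3(BJ)/def2-SVP raises the barrier, counted from the separated molecules, by 12.3 kcal/mol. Finally, in electronic energy in the gas phase, the change from B3LYP-D3(BJ)/def2-SVP to ωB97X-D/def2-SVP//B3LYP-D3(BJ)/def2-SVP raises the barrier, counted from the separated molecules, by 10.5 kcal/mol.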